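`CO[C:8](=[CH2:5])[O:6][CH2:3][C:9]#[C:1]c1cccc(C(F)(F)F)c1`

What does the barrier of this rearrangement do when the group on C1 changes from cyanomethyl to 3-(trifluoromethyl)phenyl? The 3-(trifluoromethyl)phenyl member is drawn as `CO[C:8](=[CH2:5])[O:6][CH2:3][C:9]#[C:1]c1cccc(C(F)(F)F)c1>>CO[C:8]([CH2:5][C:1](c1cccc(C(F)(F)F)c1)=[C:9]=[CH2:3])=[O:6]`, and the cyanomethyl member as `CO[C:8](=[CH2:5])[O:6][CH2:3][C:9]#[C:1]CC#N>>CO[C:8]([CH2:5][C:1](CC#N)=[C:9]=[CH2:3])=[O:6]`. Everything else in the two molecules is the same.

I start with the drawing, as I would with any substrate. C5 is the methylene end of the carbon-carbon double bond, and C1 is the alkyne carbon that carries the varied group. C5-C1 forms and O6-C3 breaks in the same step. C8-O6 rises to a double bond, which gives the ester. C5-C8 drops to a single bond. C3-C9 rises to a double bond and C1-C9 drops from a triple to a double bond, which gives the allene. The reacting atoms C5, C8, O6, C3, C9 and C1 form a ring of six atoms at the transition state.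

The change sits directly on C1, an atom that gains a bond. O6-C3 lies at the other end of the chain, with C9 between C1 and C3. That leaves three questions for a chemist planning this reaction. How high is the barrier with each group? Does a change at C1 shift the balance between the new bond at C1 and the distant O6-C3? Where does each member end up?

Unless something else is named, barriers are counted from the reactant at its lowest located minimum and given in electronic energy, in the gas phase, at ωB97M-V/def2-TZVP//B3LYP-D3(BJ)/def2-SVP. In the calculation, going from the cyanomethyl member to the 3-(trifluoromethyl)phenyl member raises the barrier in electronic energy above the reactant at its lowest located minimum at ωB97M-V/def2-TZVP//B3LYP-D3(BJ)/def2-SVP in the gas phase by 2.6 kcal/mol, from 24.2 kcal/mol to 26.8 kcal/mol.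

Now to the transition states. Bond orders are Wiberg bond orders in the IAO basis, at B3LYP-D3(BJ)/def2-SVP. How does C5-C1, the bond at the changed carbon, stand against O6-C3 in each member? C5-C1 and O6-C3 are about equally far along at the transition state of the cyanomethyl member, and at the transition state of the 3-(trifluoromethyl)phenyl member, O6-C3 and C5-C1 are about equally far along. Setting the two structures side by side, the two members are about the same in the C5-C1 distance, the O6-C3 distance, the share of its change in bond order that C5-C1 has made and the share of its change in bond order that O6-C3 has made, all at the transition state. And where on the path do they stand? The transition state is early in both members.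

Next comes the end of the step, the allene carrying the ester chain: the reaction energy in electronic energy between the reactant and the product, each at its lowest located minimum at ωB97M-V/def2-TZVP//B3LYP-D3(BJ)/def2-SVP in the gas phase for the 3-(trifluoromethyl)phenyl member, -38.7 kcal/mol, is higher than that for the cyanomethyl member, -44.1 kcal/mol.

One check on the barrier remains, with the method used for the geometries: the barrier in electronic energy above the reactant at its lowest located minimum at B3LYP-D3(BJ)/def2-SVP in the gas phase for the cyanomethyl member, 19.5 kcal/mol, is lower than that for the 3-(trifluoromethyl)phenyl member, 22.4 kcal/mol.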